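`CC(=O)NC[C@H]1CN(c2cc[c:1]([N:5]3[CH2:2][CH2:7][N:6]([c:10]4sc([N+](=O)[O-])c[cH:3]4)[CH2:9][CH2:4]3)[cH:8]c2)C(=O)O1`

A benzene ring and a thiophene flank the moving part: the benzene ring bonds to N5 through C1, and the thiophene bonds to N6 through C10, with a nitro group on the carbon across the ring sulfur from C10. Opposite C1, the benzene ring carries an oxazolidinone through that ring's nitrogen, and the oxazolidinone holds an acetamidomethyl arm. On the board we have `CC(=O)NC[C@H]1CN(c2cc[c:1]([N:5]3[CH2:2][CH2:7][N:6]([c:10]4sc([N+](=O)[O-])c[cH:3]4)[CH2:9][CH2:4]3)[cH:8]c2)C(=O)O1`. No bond forms or breaks: this is a piperazine ring leaving its chair. Reading along the drawing, we trace the moving part as C4-C9-N6-C7-C2-N5, and N5 joins C4 to shut the ring. Both ring nitrogens carry aryl groups and no hydrogens, and the remaining ring atoms are all methylene carbons. Geometries and energies come from OrbMol v2, a neural network potential. Before we look at any value, we retell the forecast made from this drawing alone.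

The forecaster began with the nitrogens. The nitrothiophene was a strong acceptor, so N6 ought to be almost planar, while the weaker phenyl acceptor left N5 moderately pyramidal with its aryl group equatorial. Flattened nitrogens, shorter carbon-nitrogen bonds and the absence of hydrogens on nitrogen made the ring seem softer than cyclohexane, and the forecaster placed the barrier somewhat below the cyclohexane value. The forecaster held back from going much lower, because the path still demanded eclipsing about C2-C7 and C4-C9, where the methylene hydrogens met. Both substituents were pictured staying roughly pseudo-equatorial, with small aryl rotations saving part of the conjugation, the thiophene staying in line with N6, and some overlap lost at N5 for a little extra cost. The end form, a twist-boat, was placed well above the chair, as it kept the torsional strain, lost overlap, and gained nothing from the gas phase to stabilise its polarised form.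

Now we turn to the calculation and walk the path from its start. C1 on N5 is equatorial in the starting chair. From the chair the ring goes over to a boat-like form. We follow the thiophene-bearing nitrogen along the way. The total of the bond angles around N6 is about 350° in the chair, 359° at the top and about 355° in the boat-like form. Next we check how each aryl group sits against its nitrogen. The tilt about C1-N5, counted from flat, measures about 5° at the top. At the top the tilt about N6-C10, counted from flat, comes to about 0°. All is gas phase and electronic energy, with the first minimum as the zero, where nothing else is named. Going up, the ring pays a climb of 6.9 kcal/mol in electronic energy to the saddle point. Only one starting conformer was followed. Adding the thermal terms, we write a free energy barrier of 7.1 kcal/mol at 298 K (low modes after Grimme). The second minimum sits 5.5 kcal/mol above the first in electronic energy. We also tally a return barrier of 1.4 kcal/mol in electronic energy. The free energy of the step at 298 K comes to 4.9 kcal/mol. The potential's training target was ωB97M-V/def2-TZVPD, which it reproduces approximately. Now we hold the forecast against these values. For the barrier in electronic energy the guess was 9.5 kcal/mol, 2.6 kcal/mol too high. For end minus start in electronic energy the guess, 5.5 kcal/mol, equals what was computed. The opposite chair lies beyond this step and was left out.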